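`Cn1cc([C:6](CSc2ccccc2)=[O:9])cc1C(N)=O.[FeH2:1]<-1<-2(<-[C-]#[O+])<-[P:8](C(C)C)(C(C)C)CC[NH:4]1CC[P:7]2(C(C)C)C(C)C`

Start with the organic partner, a ketone whose carbon C6 carries O9, a pyrrole ring and a methylene bonded to a phenylthio group; the pyrrole also holds a methyl on its ring nitrogen and a carboxamide. Here is the step, the ketone with an iron dihydride pincer complex: `Cn1cc([C:6](CSc2ccccc2)=[O:9])cc1C(N)=O.[FeH2:1]<-1<-2(<-[C-]#[O+])<-[P:8](C(C)C)(C(C)C)CC[NH:4]1CC[P:7]2(C(C)C)C(C)C>>Cn1cc([C@@H:6](CSc2ccccc2)[O-:9])cc1C(N)=O.[FeH+:1]<-1<-2(<-[C-]#[O+])<-[P:8](C(C)C)(C(C)C)CC[NH:4]2CC[P:7]1(C(C)C)C(C)C`. At the start the two drawn molecules make up one complex. What sits on the metal? In the starting complex Fe1 holds carbon monoxide and an amine pincer with two diisopropylphosphino arms. Hydrides H1a and H1b sit on Fe1 as well, and H4 sits on N4. The neural network potential OrbMol v2 yielded both energies and geometries. All three points were computed with paired spins, as a singlet. What does the step do? As drawn, the step is a hydride transfer from iron to a carbonyl carbon, which gives an ion pair. In the drawing C6-H1b forms, and Fe1-H1b breaks.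

The forecaster was given the structures, the type of step, the method and a remark on the start, but no number. The forecaster reasoned that H1a and H1b stood opposite each other on iron, each pushing on the other, which left H1b weakly held and strongly hydridic, while the phosphine arms and the amine kept the metal rich in electrons despite the carbon monoxide. It judged that H4 could hold O9 by a hydrogen bond as the carbonyl came in, steadying the growing negative charge, a help that counted heavily in the gas phase with nothing around to support separated charge. Against this it set a reluctant ketone, for the electron-rich pyrrole fed into C6, with the carboxamide offsetting that a little and the sulfur-bearing methylene adding mild activation, and it thought the isopropyl groups hindered the approach only moderately. From these it settled on a modest barrier. It pictured the end as a cationic iron hydride with a vacant site, paired with an alkoxide held by H4 and by charge attraction, and it reckoned the new carbon-hydrogen bond paid for much of the separation, leaving the tight pair only slightly uphill. It reasoned that a mildly uphill step called for a somewhat late saddle point lying near the ion pair, with Fe1-H1b well stretched there.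

OrbMol v2 was fitted to ωB97M-V/def2-TZVPD, and a small network trained at that level on like steps corrected the electronic energies. Zero-point energy is not part of the electronic energies, while a hydrogen moves in this step. Values are gas-phase electronic energy, measured from the first minimum. What does the step cost? You face a climb of 9.3 kcal/mol to the saddle point. The start is one located arrangement of the partners, in one conformer, which need not be the lowest. The forecast of 12.0 kcal/mol for the barrier lay 2.7 kcal/mol too high. Counted from the start, the final form is 5.7 kcal/mol higher, and that leaves 3.6 kcal/mol for the reverse step. The guess of 5.0 kcal/mol for end minus start proved 0.7 kcal/mol too low.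

What does the saddle point look like? At the top of the barrier C6-H1b measures 1.58 Å, and Fe1-H1b is 1.67 Å at the top of the barrier. On C6-H1b in the transition state the forecaster gave 1.50 Å, which is 0.08 Å too short, and the guess for Fe1-H1b in the transition state, 1.75 Å, turned out 0.08 Å too long. How does the amine side look? O9···H4 reads 1.91 Å at the top of the barrier, and at the top of the barrier N4-H4 measures 1.03 Å. O9-C6 is 1.26 Å at the top of the barrier. And the other contacts on iron? Fe1-N4 reads 2.08 Å at the top of the barrier, and Fe1-P8 is 2.23 Å at the top of the barrier. Fe1-P7 is 2.19 Å at the top of the barrier, and Fe1-H1a measures 1.53 Å at the top of the barrier. And the final form? H4 stays on N4, and at the end it holds O9 in an ion pair, and its own move was not followed. At the end H1b still bridges to Fe1, although the drawing gives no bond. Bond lengths at the start and the end are left out, as too few were checked.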